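Take this step, `O=[C:5]1[CH2:8][C:1](c2cccc(Cl)c2)=[C:9](Cl)[CH2:6][O:3]1>>O=[C:5]=[O:3].Clc1cccc([C:1](=[CH2:8])[C:9](Cl)=[CH2:6])c1`, and start with the groups on and beside the reacting atoms. You will see that C1 carries a phenyl ring with a chlorine meta to its point of attachment, and that C9 carries a chlorine of its own. C8 is a methylene group next to C1, and C6 is a methylene group next to C9. What do you find at C5? It is a carbonyl carbon, bonded to its exocyclic oxygen, to the ring oxygen O3 and to C8, and O3 is bonded to C6 as well.

As drawn, from left to right, this step is a retro-hetero-Diels-Alder loss of carbon dioxide from a 3,6-dihydro-2-pyranone to a diene.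

What is the molecule on the left? It is a six-membered ring of five carbons and one oxygen, with one carbon-carbon double bond in the ring, drawn between C1 and C9. And on the right? You have two molecules. One is carbon dioxide, with C5 at its centre and O3 as one of its two oxygens. The other is an open-chain diene: C1 and C9 are its inner carbons, each with its substituent, and C8 and C6 are its methylene ends.

Which bonds are gone? Two break, C8-C5 and C6-O3. What is new on the product side? Look for a pair of atoms bonded there and apart in the reactant, and you will find none. The new bonds are double bonds between atoms already joined: C8-C1 rises to a double bond, C9-C6 rises to a double bond, and O3-C5 rises to a double bond. C1-C9 drops to a single bond.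

One set of geometries, optimised at B3LYP-D3(BJ)/def2-SVP, serves both levels; the comparison is of electronic energies in the gas phase; a reaction energy is the difference between the separate, relaxed molecules of the two sides.

The reaction energy of this step is 3.0 kcal/mol at B3LYP-D3(BJ)/def2-SVP, -3.8 kcal/mol at B3LYP-D3(BJ)/def2-TZVP: the reaction energy shifts by -6.8 kcal/mol; the reaction energy's sign turns between the two levels.

Within the class, over 492 counted steps, shifts run from -7.1 kcal/mol to -5.9 kcal/mol in eight cases of ten, with a median of -6.4 kcal/mol; among those counted, this step lies inside that span.

Given a further step of the class, the estimate of the reaction energy at B3LYP-D3(BJ)/def2-TZVP is the value at B3LYP-D3(BJ)/def2-SVP less 6.4 kcal/mol, with a margin of 0.7 kcal/mol, as far as that span reaches from the median; what the margin covers is the shift's spread among the counted steps, not the error of either level.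

For this step the rule yields 3.0 kcal/mol less 6.4 kcal/mol, that is -3.4 kcal/mol, against -3.8 kcal/mol at B3LYP-D3(BJ)/def2-TZVP; the difference, 0.4 kcal/mol, is inside the margin.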